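`N#Cc1ccc([C:2]2=[C:4](C(F)(F)F)[CH2:9][N:8]=[N:1][CH2:3]2)cc1`

All right, we start with the ring as drawn. It has six atoms, C2, C4, C9, N8, N1 and C3, with a double bond between C2 and C4 and another between N1 and N8. C2 carries a phenyl ring with a cyano group in the para position, and C4 carries the trifluoromethyl group. C3 and C9 are the two methylene groups. C3 stands between C2 and N1, and C9 stands between C4 and N8.

Let us write the step out: `N#Cc1ccc([C:2]2=[C:4](C(F)(F)F)[CH2:9][N:8]=[N:1][CH2:3]2)cc1>>N#Cc1ccc([C:2]([C:4](C(F)(F)F)=[CH2:9])=[CH2:3])cc1.[N:8]#[N:1]`. The step drawn here, read from left to right, is a retro-Diels-Alder loss of dinitrogen from a 3,6-dihydropyridazine to a diene.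

Reading across the arrow, C9-N8 breaks and C3-N1 breaks. C9-C4 rises to a double bond, C2-C3 rises to a double bond, N1-N8 rises to a triple bond, and C4-C2 drops to a single bond. N1 and N8 leave as `N#N`, and the four carbons of the ring remain in the diene `C=C(C(=C)C(F)(F)F)c1ccc(C#N)cc1`.

How high is the saddle point on this path, and how far does that number differ from one level to another? The saddle point and the minima on both sides are optimised at B3LYP-D3(BJ)/def2-SVP in gas phase, and every other level is a single point on those geometries. From here on, energies are given in electronic energy at B3LYP-D3(BJ)/def2-SVP in the gas phase, unless something else is named, and a barrier is counted from the reactant at its lowest located minimum.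

On those structures the calculation finds a barrier of 10.3 kcal/mol in electronic energy above the reactant at its lowest located minimum at B3LYP-D3(BJ)/def2-SVP in the gas phase. For the two sides of the arrow we note a -29.7 kcal/mol reaction energy in electronic energy between the separate, relaxed molecules of the two sides at B3LYP-D3(BJ)/def2-SVP in the gas phase.

What do we read at B3LYP/def2-SVP? Here we have a barrier of 10.5 kcal/mol in electronic energy above the reactant at its lowest located minimum at B3LYP/def2-SVP//B3LYP-D3(BJ)/def2-SVP in the gas phase. The two sides come to a -33.6 kcal/mol reaction energy in electronic energy between the separate, relaxed molecules of the two sides at B3LYP/def2-SVP//B3LYP-D3(BJ)/def2-SVP in the gas phase. Set against B3LYP-D3(BJ)/def2-SVP, B3LYP/def2-SVP//B3LYP-D3(BJ)/def2-SVP moves the barrier, counted from the reactant at its lowest located minimum, by 0.2 kcal/mol, which counts as about the same, both in electronic energy in the gas phase.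

Next on the board is B3LYP/6-31G(d). We write down a barrier of 9.9 kcal/mol in electronic energy above the reactant at its lowest located minimum at B3LYP/6-31G(d)//B3LYP-D3(BJ)/def2-SVP in the gas phase. Beside it goes a -32.6 kcal/mol reaction energy in electronic energy between the separate, relaxed molecules of the two sides at B3LYP/6-31G(d)//B3LYP-D3(BJ)/def2-SVP in the gas phase. Set against B3LYP-D3(BJ)/def2-SVP, B3LYP/6-31G(d)//B3LYP-D3(BJ)/def2-SVP moves the barrier, counted from the reactant at its lowest located minimum, by 0.4 kcal/mol, which counts as about the same, both in electronic energy in the gas phase.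

Now for M06-2X/6-31G(d): what stands there? We have a barrier of 12.3 kcal/mol in electronic energy above the reactant at its lowest located minimum at M06-2X/6-31G(d)//B3LYP-D3(BJ)/def2-SVP in the gas phase. For the two sides there is a -31.3 kcal/mol reaction energy in electronic energy between the separate, relaxed molecules of the two sides at M06-2X/6-31G(d)//B3LYP-D3(BJ)/def2-SVP in the gas phase. Set against B3LYP-D3(BJ)/def2-SVP, M06-2X/6-31G(d)//B3LYP-D3(BJ)/def2-SVP raises the barrier, counted from the reactant at its lowest located minimum, by 2.0 kcal/mol, both in electronic energy in the gas phase.

And with M06-2X/6-311+G(d,p)? On the same geometries we have a barrier of 11.4 kcal/mol in electronic energy above the reactant at its lowest located minimum at M06-2X/6-311+G(d,p)//B3LYP-D3(BJ)/def2-SVP in the gas phase. The two sides stand at a -36.3 kcal/mol reaction energy in electronic energy between the separate, relaxed molecules of the two sides at M06-2X/6-311+G(d,p)//B3LYP-D3(BJ)/def2-SVP in the gas phase. Set against B3LYP-D3(BJ)/def2-SVP, M06-2X/6-311+G(d,p)//B3LYP-D3(BJ)/def2-SVP raises the barrier, counted from the reactant at its lowest located minimum, by 1.1 kcal/mol, both in electronic energy in the gas phase.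

That leaves PBE0-D3(BJ)/def2-TZVP on our board. We note a barrier of 12.7 kcal/mol in electronic energy above the reactant at its lowest located minimum at PBE0-D3(BJ)/def2-TZVP//B3LYP-D3(BJ)/def2-SVP in the gas phase. Across the arrow we put a -26.7 kcal/mol reaction energy in electronic energy between the separate, relaxed molecules of the two sides at PBE0-D3(BJ)/def2-TZVP//B3LYP-D3(BJ)/def2-SVP in the gas phase. Set against B3LYP-D3(BJ)/def2-SVP, PBE0-D3(BJ)/def2-TZVP//B3LYP-D3(BJ)/def2-SVP raises the barrier, counted from the reactant at its lowest located minimum, by 2.5 kcal/mol, both in electronic energy in the gas phase.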